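Looking at these two structures, the forecaster thought of a cycloaddition that would close a four-membered lactone ring. We write the two molecules side by side, and partner A is `C[CH:4]=[C:2]=O`, which bears C2 and C4, and partner B is `[O:8]=[CH:9]CC1OCCO1`, which bears O8 and C9. In partner A, C4 carries a methyl group and a double bond to C2, and C2 has a further double bond to its oxygen. In partner B, C9 is the aldehyde carbon with its double bond to O8, and a methylene group links C9 to a five-membered ring holding two oxygens. Across the arrow, C4-C9 and C2-O8 are new bonds, while C4-C2 drops to a single bond and C9-O8 drops to a single bond. The product as drawn carries a four-membered ring, and the five-membered ring rides along on its methylene group.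

What would somebody make of this with no numbers at hand? The forecaster reasoned that C2 would be the electrophilic end of its molecule and O8 the nucleophilic end of the other. It reasoned that O8 would reach for C2 and that C4-C9 would form only as the ring pinched shut. The forecaster pictured C2-O8 as the tight contact at the transition state and C4-C9 as the long one. The methyl group on C4 was thought to push C4-C9 out a little and to add a little to the barrier. The acetal oxygens might offer weak contacts to the complex of the two molecules, and the forecaster reasoned that this would inflate a barrier counted from that complex. The forecaster judged that the thermal process would be costly with no Lewis acid on O8. The forecaster concluded that the transition state would be central, midway between the complex and the ring.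

We keep all of that on the board and turn to the calculation, one item at a time. What lies between the two ends of the arrow? The path has a single stage.

Next we take the carbon-carbon bond that the ring needs. On the board go C4-C9 measuring 1.55 Å at the product end of the path and C4-C9 measuring 2.37 Å at the transition state. The forecast of 2.25 Å for C4-C9 came out 0.12 Å too short, which counts as a hit. The carbon-oxygen bond comes next, and here the board carries C2-O8 measuring 1.37 Å at the product end of the path and C2-O8 measuring 1.74 Å at the transition state. The forecast of 1.85 Å for C2-O8 came out 0.11 Å too long, which counts as a hit.

Distances alone leave us asking how far each bond has come. By bond order is meant the Wiberg bond order in the IAO basis, by charge the IAO charge, at B3LYP-D3(BJ)/def2-SVP. With that settled, the optimised structure has a bond order of 0.31 for C4-C9 at the transition state and a bond order of 0.48 for C2-O8. Beside them we note a bond order of 1.38 for C4-C2 and a bond order of 1.42 for C9-O8, the two bonds drawn double at the start. Set against the two ends of the path, C4-C9 stands at 31% of its change in bond order at the transition state, and C2-O8 stands at 45% of its change in bond order. On average the two forming bonds stand at 38% of their change in bond order. The blind forecast that the transition state would be central does not hold: the transition state is early.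

What about charge moving between the two molecules? Partner A has taken up 0.03 e of charge at the transition state, and partner B has given up 0.03 e of charge at the transition state.

We come to the energies now, and we fix our terms: the level is B3LYP-D3(BJ)/def2-TZVP//B3LYP-D3(BJ)/def2-SVP in the gas phase and the energies are given in enthalpy, unless something else is named; a barrier is counted from the complex of the two partners. Comparing the two ends of the path, we write down a reaction energy in enthalpy between the minima at the two ends of the path at B3LYP-D3(BJ)/def2-TZVP//B3LYP-D3(BJ)/def2-SVP in the gas phase that comes to -22.0 kcal/mol. We then look at the frontier orbitals. The gap from the HOMO of partner A to the LUMO of partner B at B3LYP-D3(BJ)/def2-SVP, 5.5 eV, is smaller than the gap from the HOMO of partner B to the LUMO of partner A at B3LYP-D3(BJ)/def2-SVP, 5.9 eV. What does it cost to bend each molecule into its saddle-point shape? The electronic distortion energy of partner A at B3LYP-D3(BJ)/def2-SVP in the gas phase, 20.6 kcal/mol, is larger than that of partner B, 6.3 kcal/mol. Once bent, the two molecules meet with an electronic interaction energy of -10.1 kcal/mol between the two distorted partners at the transition state at B3LYP-D3(BJ)/def2-SVP in the gas phase. The 20.6 kcal/mol of electronic energy to distort partner A, the 6.3 kcal/mol of electronic energy to distort partner B and the electronic interaction energy of -10.1 kcal/mol between them add up to the barrier of 16.8 kcal/mol in electronic energy above the separated molecules at B3LYP-D3(BJ)/def2-SVP in the gas phase.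

Last on the board goes the height of the step itself, which is a barrier in enthalpy above the complex of the two partners at B3LYP-D3(BJ)/def2-TZVP//B3LYP-D3(BJ)/def2-SVP in the gas phase that comes to 24.2 kcal/mol. The blind forecast of 30.0 kcal/mol for the barrier in enthalpy above the complex of the two partners at B3LYP-D3(BJ)/def2-TZVP//B3LYP-D3(BJ)/def2-SVP in the gas phase came out 5.8 kcal/mol too high.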